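`F[C:3]1=[CH:8][C@@H:2](c2ccccc2)[N:1]=[N:4][CH2:6]1>>F[C:3](/[CH:8]=[CH:2]/c1ccccc1)=[CH2:6].[N:1]#[N:4]`

`O=C[C:3]1=[CH:8][C@H:2](c2ccccc2)[N:1]=[N:4][CH2:6]1>>O=C[C:3](/[CH:8]=[CH:2]/c1ccccc1)=[CH2:6].[N:1]#[N:4]`

Each of the two reactions drawn here, read from left to right, is a retro-Diels-Alder loss of dinitrogen from a 3,6-dihydropyridazine to a diene.

The single change in connectivity between the two structures is the group on C3: a fluorine atom in the fluoro member and a formyl group, bonded through its carbon, in the formyl member. Each reactant is a six-membered ring running C3, C8, C2, N1, N4, C6 and back to C3, with two double bonds, C8-C3 and N4-N1. C2 carries a phenyl group and one hydrogen, C8 carries one hydrogen, and C6 is a methylene carbon. In both members the same two bonds break, C2-N1 and C6-N4, and this takes N1 and N4 out of the ring. No bond forms between atoms that were apart. The other ring bonds change in order: C2-C8 rises to a double bond, C3-C6 rises to a double bond, N4-N1 rises to a triple bond, and C8-C3 drops to a single bond. The varied group stands on C3, an atom of neither breaking bond. C3 is bonded directly to C6, one end of a breaking bond, and stands two bonds from C2, the carbon end of the other. The products are dinitrogen, from N1 and N4, and an open-chain diene with a methylene end at C6, the varied group on C3 and the phenyl group on C2.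

Each structure is the one optimised at B3LYP-D3(BJ)/def2-SVP, whatever the level of its energy; both members' barriers are counted from the reactant at its lowest located minimum; every barrier below is an electronic energy in the gas phase; which barrier is the lower is said only for gaps over 1.0 kcal/mol.

At B3LYP-D3(BJ)/def2-SVP the calculation gives 7.2 kcal/mol for the fluoro member and 4.4 kcal/mol for the formyl member; the formyl member's is the lower by 2.8 kcal/mol.

The fluoro member's barrier stands at 5.1 kcal/mol and the formyl member's at 3.0 kcal/mol at B3LYP-D3(BJ)/def2-TZVP; between the two lies a gap of 2.1 kcal/mol, the formyl member being the lower.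

The barriers move by -2.1 kcal/mol for the fluoro member and by -1.4 kcal/mol for the formyl member between B3LYP-D3(BJ)/def2-SVP and B3LYP-D3(BJ)/def2-TZVP; the formyl member's barrier less the fluoro member's makes a gap of -2.8 kcal/mol before the change and of -2.1 kcal/mol after, a move of 0.7 kcal/mol.

With 315 pairs of 253 reactions of this class counted, 1.6 kcal/mol is the median size of a barrier's move and 0.3 kcal/mol that of a gap's; eight of ten gaps move by 0.7 kcal/mol or less; the order that is called at B3LYP-D3(BJ)/def2-SVP, in 144 pairs, stands at B3LYP-D3(BJ)/def2-TZVP in 123, is turned round in none and is too close to call in 21; this pair is among those counted.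

If a further pair of this class is in question, the gap at B3LYP-D3(BJ)/def2-SVP carries over to B3LYP-D3(BJ)/def2-TZVP as it is, within 0.7 kcal/mol in eight cases of ten; a barrier by itself moves by 1.6 kcal/mol in the median, at least twice as far as a gap (0.3 kcal/mol); these numbers leave aside how near either level comes to the truth.

Here the gap moves by 0.7 kcal/mol, which is within the allowance of 0.7 kcal/mol; the order of the two holds, with the formyl member the lower at B3LYP-D3(BJ)/def2-SVP as at B3LYP-D3(BJ)/def2-TZVP.

How often such an estimate holds was counted on some computed cases of the class; for further cases it may hold less often.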